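The structures already show where to look. In `C[Si](C)(C)[N:3]=[N+:6]=[N-:5].N#C[C:4](C#N)=[CH2:2]>>C[Si](C)(C)[N:3]1[N:6]=[N:5][CH2:2][C:4]1(C#N)C#N` the azide nitrogen N3 carries the trimethylsilyl group, and the alkene `[CH2:2]=[C:4](C#N)C#N` bears both of its cyano groups on C4, with C2 a bare methylene end. The other azide, `N#CC[N:3]=[N+:6]=[N-:5]`, has a cyanomethyl group on N3, and the alkene stays unchanged. N3-C4 and N5-C2 form, and the product `C[Si](C)(C)[N:3]1[N:6]=[N:5][CH2:2][C:4]1(C#N)C#N` has a five-membered ring. The varied group therefore stands directly on an atom that gains a bond: N3 is joined to C4 in the product.

From the structures alone, the forecaster reasoned that the cyanomethyl group would draw density out of the azide. It reasoned that this would lower the filled orbital of the azide and weaken its donation into the alkene. The trimethylsilyl group was thought to feed density into the azide and to strengthen that interaction. Repulsion between this group and the two cyano groups on C4 was expected as the one counterweight. The forecaster judged that the electronic gain would outweigh it. The forecaster expected the trimethylsilyl azide to have the lower barrier, and it guessed at the size of the gap as well.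

The level is ωB97M-V/def2-TZVP//B3LYP-D3(BJ)/def2-SVP in the gas phase, the energies are given in electronic energy and a barrier is counted from the separated molecules, unless something else is named. On the order of the two barriers, the blind forecast that the trimethylsilyl member would have the lower barrier holds: the barrier in electronic energy above the separated molecules at ωB97M-V/def2-TZVP//B3LYP-D3(BJ)/def2-SVP in the gas phase for the trimethylsilyl member, 17.3 kcal/mol, is lower than that for the cyanomethyl member, 19.4 kcal/mol. The blind forecast of 3.0 kcal/mol for the gap by which the trimethylsilyl member would lie below the other, both barriers taken in electronic energy above the separated molecules at ωB97M-V/def2-TZVP//B3LYP-D3(BJ)/def2-SVP in the gas phase, came out 0.9 kcal/mol too large, which counts as a hit. Set member against member, the barrier in electronic energy above the separated molecules at ωB97M-V/def2-TZVP//B3LYP-D3(BJ)/def2-SVP in the gas phase of the cyanomethyl member lies 2.1 kcal/mol above that of the trimethylsilyl member.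

What remains is to look inside the two transition states, starting from the atom that carries the change. In each member the reacting atoms form a ring of five atoms. The bond orders are of Wiberg's kind, in the IAO basis, at B3LYP-D3(BJ)/def2-SVP. Bond by bond, the optimised structures begin with N3-C4 and its partner bond: N3-C4 at the transition state of the trimethylsilyl member, 2.23 Å, is longer than N5-C2, 1.84 Å. Within that structure, N5-C2 is further along than N3-C4 at the transition state of the trimethylsilyl member. With the cyanomethyl group on N3, N3-C4 at the transition state of the cyanomethyl member, 2.23 Å, is longer than N5-C2, 1.89 Å. Across the pair, N5-C2 at the transition state of the trimethylsilyl member, 1.84 Å, is shorter than that bond at the transition state of the cyanomethyl member, 1.89 Å. Three further measures at the saddle point can be taken as one: the two members are about the same in the N3-C4 distance, the mean share of their change in bond order that the two forming bonds have made and the synchronicity, all at the transition state.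

The end of the step is a separate question. On the product side, the reaction energy in electronic energy between the separate, relaxed molecules of the two sides at ωB97M-V/def2-TZVP//B3LYP-D3(BJ)/def2-SVP in the gas phase for the trimethylsilyl member, -18.8 kcal/mol, is higher than that for the cyanomethyl member, -20.9 kcal/mol. One further comparison stays with the method behind the geometries: the barrier in electronic energy above the separated molecules at B3LYP-D3(BJ)/def2-SVP in the gas phase for the trimethylsilyl member, 10.4 kcal/mol, is lower than that for the cyanomethyl member, 13.2 kcal/mol.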